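A: Read the reactant as drawn, `C=[C:1]=[C:5](C)[N:6](C)[C:8]#N`. C1 is the central carbon of an allene unit, bonded to a terminal methylene group on one side and to C5 on the other. C5 carries a methyl group and N6. N6 carries a methyl group and the cyano carbon C8.

B: And the product?

A: `C=[C:1]([C:8]#N)/[C:5](C)=[N:6]/C`. The cyano group now sits on C1, and the terminal methylene group keeps its double bond to C1. Between the two drawings N6-C8 breaks and C1-C8 forms. C5-C1 drops to a single bond and C5-N6 rises to a double bond.

B: So the reacting atoms C1, C5, N6 and C8 make a ring of four atoms at the saddle point. What would one say from the structures alone?

A: A forecaster who saw only the drawings reasoned that the lone pair on nitrogen pushes through C5 toward C1. It reasoned that C1 should therefore be nucleophilic and that N6 should be ready to carry positive charge. The forecaster thought the two methyl groups would stabilise that charge. The forecaster judged that the cyano group could carry negative charge as it departs.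

B: Which points to an incipient ion pair.

A: That is what the forecaster pictured. It expected the bond to nitrogen to be stretched a good deal, and it expected the new bond to carbon to be long and only partly made. The breaking bond should then be the one that has changed by the greater share.

B: And the height of the barrier?

A: The forecaster argued that the ring of four atoms and the bending of the allene at C1 would cost energy. It thought that the gain from the conjugated product would keep the barrier from being higher than its estimate.

B: Now the geometry at the saddle point. How long are the two bonds to C8?

A: The calculation gives N6-C8 at 1.45 Å and C1-C8 at 1.90 Å at the transition state. On the bond to nitrogen: the forecast of 1.95 Å for N6-C8 came out 0.50 Å too long. On the bond to carbon: the forecast of 2.05 Å for C1-C8 came out 0.15 Å too long, which counts as a hit.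

B: Lengths are one thing. What do the bond orders say, and how are they defined?

A: A word on definitions: bond orders are Wiberg bond orders in the IAO basis and charges are IAO charges, at B3LYP-D3(BJ)/def2-SVP on the data set's geometries. The calculation gives a bond order of 0.93 for N6-C8 at the transition state and a bond order of 0.48 for C1-C8.

B: Put as shares of the change in each?

A: On how far each has come: N6-C8 has made 15% of its change in bond order, and C1-C8 has made 43% of its change in bond order. On the two changing bonds: the blind forecast that N6-C8 would be further along than C1-C8 at the transition state does not hold: at the transition state, C1-C8 is further along than N6-C8.

B: What about the two bonds in the backbone of the ring?

A: The calculation gives a bond order of 1.34 for C5-C1 at the transition state and a bond order of 1.34 for C5-N6.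

B: Is there charge on the cyano carbon and on its two neighbours?

A: The calculation finds C8 with a charge of 0.15 e, C1 with a charge of -0.14 e and N6 with a charge of -0.08 e.

B: Which side does the saddle point look like?

A: On the average of the two bonds: the two forming and breaking bonds have made 29% of their change in bond order on average. By the calculation, this is an early transition state.

B: Then the energies. What is the convention?

A: For all that comes now, the level is B3LYP-D3/TZVP in the gas phase and the energies are given in electronic energy, unless something else is named; a barrier is counted from the reactant as the data set optimised it on its own. The energies are the RGD1 data set's own, at B3LYP-D3/TZVP; the set assigned the saddle point to this reaction with a trained classifier and reports no path followed from it at a DFT level; bond orders and charges are ours, at B3LYP-D3(BJ)/def2-SVP on the data set's geometries. The data set lists this step in the opposite direction: the side told here as the reactant is the one that it lists as the product, and the barrier told here is counted from the data set's own energies of the saddle point and of that side.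

B: How high is the climb?

A: The calculation gives a barrier of 43.4 kcal/mol in electronic energy at B3LYP-D3/TZVP in the gas phase (above the reactant as the data set optimised it on its own). On the barrier: the blind forecast of 33.0 kcal/mol for the barrier in electronic energy at B3LYP-D3/TZVP in the gas phase (above the reactant as the data set optimised it on its own) came out 10.4 kcal/mol too low.

B: How do the two sides compare?

A: The calculation gives a reaction energy in electronic energy at B3LYP-D3/TZVP in the gas phase (between the molecules of the two sides, each as the data set optimised it on its own) that comes to -20.9 kcal/mol.

B: And the way back?

A: For the back reaction the calculation gives a reverse barrier in electronic energy at B3LYP-D3/TZVP in the gas phase (above the product as the data set optimised it on its own) that comes to 64.2 kcal/mol.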